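Seen cold, the drawing `CS[C:8]([O:6][C@H:7](C#N)[CH2:9]C)=[S:2]>>C/[CH:9]=[CH:7]\C#N.CS[C:8](=[O:6])[SH:2]` calls up one thought at once: S2 reaches over to H9 on C9 while O6 lets go of C7. The step drawn here, read from left to right, is a Chugaev elimination.

Reading the two sides atom by atom settles what has to change. The left side is one molecule and the right side is two. H9-S2 forms, H9-C9 breaks and C7-O6 breaks. C9-C7 rises to a double bond. O6-C8 rises to a double bond and C8-S2 drops to a single bond. The cyano group stays on C7, the methyl group stays on C9, and C8 keeps its second sulfur with its methyl group.

The forecaster pictured all of this as one cyclic motion. The forecaster reasoned that sulfur would be a soft and weakly basic acceptor for the hydrogen. It reasoned that the transfer would cost considerable energy. It thought that forming the cis alkene would add a little to the climb. The forecaster guessed a figure for the free energy barrier from these points.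

The forecaster reasoned that the cyano group on C7 would disfavour positive charge there as the carbon-oxygen bond stretched. It expected that bond to be moderately stretched at the transition state. It expected the sulfur-hydrogen bond to be clearly formed but longer than a finished one. The forecaster judged bond breaking and bond forming to be equally advanced, and it concluded that the transition state would be central.

How high is the step? Here the level is ωB97X-D/def2-SVP//B3LYP-D3(BJ)/def2-SVP in the gas phase, energies are told in free energy (harmonic, 1 atm) and a barrier is measured from the reactant at its lowest located minimum, save where something else is named. The calculation gives a barrier of 39.8 kcal/mol at ωB97X-D/def2-SVP//B3LYP-D3(BJ)/def2-SVP in the gas phase, in free energy (harmonic, 1 atm), above the reactant at its lowest located minimum. The blind forecast of 36.0 kcal/mol for the barrier in free energy (harmonic, 1 atm) above the reactant at its lowest located minimum at ωB97X-D/def2-SVP//B3LYP-D3(BJ)/def2-SVP in the gas phase lies 3.8 kcal/mol under the calculated value. For the two sides as separate molecules, the balance comes out as a reaction energy of -9.9 kcal/mol at ωB97X-D/def2-SVP//B3LYP-D3(BJ)/def2-SVP in the gas phase, in free energy (harmonic, 1 atm), between the separate, relaxed molecules of the two sides.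

Next comes the geometry of the saddle point, and the oxygen side is the place to start. The optimised structure has C7-O6 at 1.44 Å at the reactant end of the path and then C7-O6 at 2.02 Å at the transition state. The forecast of 2.00 Å for C7-O6 is 0.02 Å shorter than the calculated value and counts as a hit.

Now the hydrogen on its way across. On the carbon side the path shows H9-C9 at 1.10 Å at the reactant end of the path and then H9-C9 at 1.20 Å at the transition state. On the sulfur side it ends with H9-S2 at 1.36 Å at the product end of the path, and the saddle point has H9-S2 at 1.88 Å at the transition state. The forecast of 1.62 Å for H9-S2 is 0.26 Å shorter than the calculated value.

Lengths alone leave open how far the bonds have come. Charges are IAO charges and bond orders are Wiberg bond orders in the IAO basis, at B3LYP-D3(BJ)/def2-SVP. The three bonds on the move carry a C7-O6 bond order of 0.35 at the transition state and an H9-C9 bond order of 0.64, beside an H9-S2 bond order of 0.26. Around the ring, the other bonds carry a C9-C7 bond order of 1.23 and an O6-C8 bond order of 1.47, beside a C8-S2 bond order of 1.32.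

What remains is the look of the transition state. H9-S2 has made 27% of its change in bond order, and H9-C9 has made 32% of its change in bond order. C7-O6 has made 61% of its change in bond order, and the three forming and breaking bonds have made 40% of their change in bond order on average. Against the guess that breaking and forming would be equally advanced, the breaking of C7-O6 runs ahead of the forming of H9-S2. The blind forecast that the transition state would be central does not hold: the saddle point is early.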